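`COC(=O)[CH:6]=[N+:7]=[N-:1].C[C:9]#[C:5]c1cccnc1`

Five reacting atoms, C6, N7, N1, C9 and C5, make up the ring in which the bonds change at the saddle point of `COC(=O)[CH:6]=[N+:7]=[N-:1].C[C:9]#[C:5]c1cccnc1>>COC(=O)[C@H:6]1[N:7]=[N:1][C:9](C)=[C:5]1c1cccnc1`. As drawn, from left to right, this step is a 1,3-dipolar cycloaddition of a diazo compound to an alkyne.

What can be read from the drawing alone? C6 carries the ester group and a hydrogen, C5 the pyridine ring and C9 the methyl group. Two bonds form, C6-C5 and N1-C9. C6-N7 drops to a single bond, and the triple bond C5-C9 stands as a double bond in the product.

So much can be read from the structures. What they leave open is energy. How high does the saddle point lie above the two separated molecules? How far does that figure depend on the level at which it is worked out? And what is the energy of the whole reaction?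

The ground has to be fixed before any figure is trusted. The saddle point and the minima on both sides were optimised at B3LYP-D3(BJ)/def2-SVP, and each other level here is a single point on those same structures. Unless something else is named, an energy here is an electronic energy at B3LYP-D3(BJ)/def2-SVP in the gas phase and a barrier is counted from the separated molecules.

The change comes before the value, one level at a time. What does another basis set under the same functional do to this saddle point? From B3LYP-D3(BJ)/def2-SVP to B3LYP-D3(BJ)/6-31G(d)//B3LYP-D3(BJ)/def2-SVP the barrier, counted from the separated molecules, falls by 1.2 kcal/mol; both barriers are in electronic energy in the gas phase. And a different functional with a different basis set? From B3LYP-D3(BJ)/def2-SVP to M06-2X/6-311+G(d,p)//B3LYP-D3(BJ)/def2-SVP the barrier, counted from the separated molecules, rises by 4.9 kcal/mol; both barriers are in electronic energy in the gas phase. What does a third functional do on the basis set of the geometry's own level? From B3LYP-D3(BJ)/def2-SVP to ωB97X-D/def2-SVP//B3LYP-D3(BJ)/def2-SVP the barrier, counted from the separated molecules, rises by 3.8 kcal/mol; both barriers are in electronic energy in the gas phase. And that third functional on another basis set? From B3LYP-D3(BJ)/def2-SVP to ωB97X-D/def2-TZVP//B3LYP-D3(BJ)/def2-SVP the barrier, counted from the separated molecules, rises by 7.8 kcal/mol; both barriers are in electronic energy in the gas phase.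

A shift says nothing of the value it starts from, so what are the barriers themselves? Level after level on the same structures (the saddle point and the minima on both sides, from B3LYP-D3(BJ)/def2-SVP), the barrier in electronic energy above the separated molecules in the gas phase reads 15.9 kcal/mol at B3LYP-D3(BJ)/def2-SVP, 14.7 kcal/mol at B3LYP-D3(BJ)/6-31G(d), 20.8 kcal/mol at M06-2X/6-311+G(d,p), 19.7 kcal/mol at ωB97X-D/def2-SVP and 23.7 kcal/mol at ωB97X-D/def2-TZVP.

One question remains: the energy of the product against the reactants. The calculation gives a -45.2 kcal/mol reaction energy at B3LYP-D3(BJ)/def2-SVP in the gas phase, in electronic energy, between the separate, relaxed molecules of the two sides. Single points on the same minima bring a -48.8 kcal/mol reaction energy at B3LYP-D3(BJ)/6-31G(d)//B3LYP-D3(BJ)/def2-SVP in the gas phase, in electronic energy, between the separate, relaxed molecules of the two sides, and then a -44.4 kcal/mol reaction energy at M06-2X/6-311+G(d,p)//B3LYP-D3(BJ)/def2-SVP in the gas phase, in electronic energy, between the separate, relaxed molecules of the two sides. The remaining two levels give a -50.6 kcal/mol reaction energy at ωB97X-D/def2-SVP//B3LYP-D3(BJ)/def2-SVP in the gas phase, in electronic energy, between the separate, relaxed molecules of the two sides and a -45.0 kcal/mol reaction energy at ωB97X-D/def2-TZVP//B3LYP-D3(BJ)/def2-SVP in the gas phase, in electronic energy, between the separate, relaxed molecules of the two sides.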